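`[CH:4]#[N+:9][O-:6].N#CC[N:2]=[CH2:7]>>N#CC[N:2]1[CH:4]=[N:9][O:6][CH2:7]1`

`C=C[C:4]#[N+:9][O-:6].N#CC[N:2]=[CH2:7]>>C=C[C:4]1=[N:9][O:6][CH2:7][N:2]1CC#N`

The two reactions shown share their class: either one, taken from left to right as drawn, is a 1,3-dipolar cycloaddition of a nitrile oxide to an imine.

The hydrogen member and the vinyl member start from the same imine: N2 carries a cyanomethyl group and is double-bonded to C7, a methylene end. The other molecule on the left-hand side is a nitrile oxide in each case, a chain of C4, N9 and O6 with a triple bond between C4 and N9, a positive charge on N9 and a negative charge on O6. The right-hand side holds one molecule, a five-membered ring that runs N2, C4, N9, O6, C7 and back to N2. Two new bonds stand in that ring: C4-N2 and O6-C7. No atoms bonded on the left-hand side end up unbonded on the right-hand side. C4-N9 is a double bond on the right-hand side, N2-C7 drops to a single bond, and the charges on N9 and O6 are gone.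

The one changed group sits on C4. In the hydrogen member, C4 bears a hydrogen atom on both sides of the arrow. In the vinyl member, a vinyl group stands in that place on both sides, joined to C4 through one of its own carbons. C4 is an atom whose bonds change, so the group sits directly on a reacting atom: at the carbon end of the chain on the left-hand side, and on the ring carbon between N2 and N9 on the right-hand side.

Both reaction energies are defined alike: the difference between the separate, relaxed molecules of the two sides, with the left-hand side subtracted; the same structures, optimised at B3LYP-D3(BJ)/def2-SVP, are used for both kinds of energy, and the harmonic frequencies come from that level; lower means more negative or less positive, and a lower member is named only where the two differ by more than 1.0 kcal/mol; what is compared throughout is the reaction energy at B3LYP-D3(BJ)/def2-SVP in the gas phase; the conditions behind a free energy are an ideal gas at 1 atm for each molecule, and 298.15 K; a product that is one molecule has less free motion than the two reactants had, and only the free energy counts that loss of entropy.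

The hydrogen member's reaction energy in electronic energy amounts to -40.0 kcal/mol, the vinyl member's to -37.2 kcal/mol; the two differ by 2.8 kcal/mol, with the hydrogen member the lower.

In free energy the reaction energy of the hydrogen member is -23.3 kcal/mol and that of the vinyl member -19.6 kcal/mol; the two differ by 3.7 kcal/mol, with the hydrogen member the lower.

Subtracting the hydrogen member's reaction energy from the vinyl member's gives the energy of a formal exchange: the vinyl member's reaction forwards, the hydrogen member's backwards.

On going from electronic energy to free energy the reaction energy of the hydrogen member shifts by +16.7 kcal/mol, the one of the vinyl member by +17.6 kcal/mol: the difference goes from +2.8 kcal/mol to +3.7 kcal/mol, a change of 0.9 kcal/mol.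

From 67 reactions of this class 81 pairs were formed and counted: this change of the kind of energy shifts a reaction energy by 17.3 kcal/mol and the difference within a pair by 0.8 kcal/mol, median sizes; in eight pairs out of ten the difference changes by at most 1.7 kcal/mol; for the 67 pairs that can be ranked in electronic energy, the ranking in free energy is the same in 58, reversed in none and too close to call in 9; the pairs counted for the class include this pair.

Given a further pair from this class, take the difference as it stands in electronic energy and use that value in free energy: eight pairs out of ten stay within 1.7 kcal/mol; of the 67 ranked pairs the ranking survives in 58; one reaction energy alone shifts by 17.3 kcal/mol in the median, at least double the 0.8 kcal/mol of a difference; the counts compare one setting with the other and give no verdict on the harmonic treatment.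

For this pair the rule is off by 0.9 kcal/mol, a miss within the 1.7 kcal/mol that covers eight pairs in ten; in electronic energy as in free energy, the lower reaction energy belongs to the hydrogen member.

How often such an estimate holds was counted on some computed cases of the class; for further cases it may hold less often.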